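Start with what sits on the reacting atoms in `C[S:8]C.C[CH2:4][S+:1](C)C>>C[S+:8](C)[CH2:4]C.C[S:1]C`. S1 bears the positive charge and three carbon groups: two methyl groups and an ethyl group. That ethyl group is attached through its methylene carbon C4, and C4 carries one methyl group of its own. S8 is a neutral sulfur with two methyl groups. The step drawn here, read from left to right, is a bimolecular transfer of an alkyl group from an onium salt to a sulfide. The bond S8-C4 forms and the bond C4-S1 breaks. Count the molecules on each side: `CSC` and `CC[S+](C)C` go in, and the very same two structures come out, with the ethyl group on the other sulfur.

What may be concluded from that alone? The forecaster reasoned that the two sides were the same pair of species. It concluded that no electronic or solvent effect could tell them apart, and that symmetry should give both sides equal energy. For the barrier, the forecaster reasoned that a neutral sulfide should leave at little cost. It expected a soft sulfur to bind easily at a primary carbon. The methyl group on C4 was expected to add a little to the barrier. The polar medium was expected to stabilise the cation and the saddle point to a similar degree.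

What has to be fixed before a number can speak to these ideas? The convention comes first: the level is ωB97M-V/def2-TZVP//B3LYP-D3(BJ)/ma-def2-SVP (with p functions on hydrogen) in a conductor-like polarizable continuum model of acetonitrile and the energies are given in electronic energy, unless something else is named; a barrier is counted from the separated molecules; the geometries were optimised in that medium too. On that footing the calculation gives a barrier in electronic energy above the separated molecules at ωB97M-V/def2-TZVP//B3LYP-D3(BJ)/ma-def2-SVP (with p functions on hydrogen) in a conductor-like polarizable continuum model of acetonitrile that comes to 27.2 kcal/mol. The blind forecast of 22.0 kcal/mol for the barrier in electronic energy above the separated molecules at ωB97M-V/def2-TZVP//B3LYP-D3(BJ)/ma-def2-SVP (with p functions on hydrogen) in a conductor-like polarizable continuum model of acetonitrile lies 5.2 kcal/mol under the calculated value.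

Is a bare electronic energy the whole story of a vibrating molecule? Zero-point energy is the vibrational energy that a molecule keeps even in its lowest vibrational state. With that term included, the saddle point has a barrier in electronic energy with zero-point energy above the separated molecules at ωB97M-V/def2-TZVP//B3LYP-D3(BJ)/ma-def2-SVP (with p functions on hydrogen) in a conductor-like polarizable continuum model of acetonitrile that comes to 26.3 kcal/mol. Enthalpy is the next term to ask about, and here the step shows a barrier in enthalpy above the separated molecules at ωB97M-V/def2-TZVP//B3LYP-D3(BJ)/ma-def2-SVP (with p functions on hydrogen) in a conductor-like polarizable continuum model of acetonitrile that comes to 27.0 kcal/mol. What happens once free energy enters? The harmonic treatment yields a barrier in free energy (harmonic, 1 atm) above the separated molecules at ωB97M-V/def2-TZVP//B3LYP-D3(BJ)/ma-def2-SVP (with p functions on hydrogen) in a conductor-like polarizable continuum model of acetonitrile that comes to 35.4 kcal/mol. Can the low modes be trusted as harmonic? The treatment after Grimme yields a barrier in free energy (low modes after Grimme, 1 atm) above the separated molecules at ωB97M-V/def2-TZVP//B3LYP-D3(BJ)/ma-def2-SVP (with p functions on hydrogen) in a conductor-like polarizable continuum model of acetonitrile that comes to 36.9 kcal/mol. And does the standard state count for anything? Harmonic modes in the molar state yield a barrier in free energy (harmonic, 1 M) above the separated molecules at ωB97M-V/def2-TZVP//B3LYP-D3(BJ)/ma-def2-SVP (with p functions on hydrogen) in a conductor-like polarizable continuum model of acetonitrile that comes to 33.5 kcal/mol. The Grimme modes in that state leave a barrier in free energy (low modes after Grimme, 1 M) above the separated molecules at ωB97M-V/def2-TZVP//B3LYP-D3(BJ)/ma-def2-SVP (with p functions on hydrogen) in a conductor-like polarizable continuum model of acetonitrile that comes to 35.0 kcal/mol.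

Which zero, though? The two partners can also be counted from the complex that they form. Counted from the complex of the two partners the barrier in electronic energy at B3LYP-D3(BJ)/ma-def2-SVP (with p functions on hydrogen) in a conductor-like polarizable continuum model of acetonitrile is 4.5 kcal/mol higher than counted from the separated molecules. The depth of the complex is no sharp number here: in a double-zeta basis close partners borrow each other's basis functions, and that lowers both the complex and the transition state by a few kcal/mol against the separated molecules. Now back to the energies that opened the count. From the complex the calculation arrives at a barrier in electronic energy above the complex of the two partners at ωB97M-V/def2-TZVP//B3LYP-D3(BJ)/ma-def2-SVP (with p functions on hydrogen) in a conductor-like polarizable continuum model of acetonitrile that comes to 30.4 kcal/mol. For the Grimme free energy, that zero carries a barrier in free energy (low modes after Grimme, 1 atm) above the complex of the two partners at ωB97M-V/def2-TZVP//B3LYP-D3(BJ)/ma-def2-SVP (with p functions on hydrogen) in a conductor-like polarizable continuum model of acetonitrile that comes to 29.1 kcal/mol.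

Where does the step lead, then? The two sides show a 0.0 kcal/mol reaction energy in electronic energy between the separate, relaxed molecules of the two sides at ωB97M-V/def2-TZVP//B3LYP-D3(BJ)/ma-def2-SVP (with p functions on hydrogen) in a conductor-like polarizable continuum model of acetonitrile. The blind forecast of 0.0 kcal/mol for the reaction energy in electronic energy between the separate, relaxed molecules of the two sides at ωB97M-V/def2-TZVP//B3LYP-D3(BJ)/ma-def2-SVP (with p functions on hydrogen) in a conductor-like polarizable continuum model of acetonitrile is exactly the calculated value and counts as a hit. The path has a -0.4 kcal/mol reaction energy in electronic energy between the minima at the two ends of the path at ωB97M-V/def2-TZVP//B3LYP-D3(BJ)/ma-def2-SVP (with p functions on hydrogen) in a conductor-like polarizable continuum model of acetonitrile. The geometry method assigns a -0.9 kcal/mol reaction energy in electronic energy between the minima at the two ends of the path at B3LYP-D3(BJ)/ma-def2-SVP (with p functions on hydrogen) in a conductor-like polarizable continuum model of acetonitrile.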